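`[CH:6]#[N+:1][NH-:4].COC(=O)[C:8](NC(C)=O)=[CH2:9]`

Look at what sits on the reacting atoms of the alkene: C8 carries a methyl ester group and an acetamido group, and its neighbour C9 is a methylene end, as you can see in `[CH:6]#[N+:1][NH-:4].COC(=O)[C:8](NC(C)=O)=[CH2:9]>>COC(=O)[C@:8]1(NC(C)=O)[NH:4][N:1]=[CH:6][CH2:9]1`. The step drawn here, read from left to right, is a 1,3-dipolar cycloaddition of a nitrile imine to an alkene.

What is the other molecule? It is a chain of three atoms, C6, N1 and N4, with no group on it beyond hydrogen. C6 bears one hydrogen and is triply bonded to N1. N1 carries the formal plus charge and bears no hydrogen. N4 carries the formal minus charge and bears one hydrogen. The ends of that chain are C6 and N4, and the ends of the alkene's double bond are C8 and C9.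

Which end meets which? As drawn, C6 meets C9 and N4 meets C8. Two bonds form, then: C6-C9 and N4-C8. The C9-C8 double bond drops to a single bond, and the C6-N1 triple bond drops to a double bond.

What about the groups on the alkene? The methyl ester group and the acetamido group stay on C8, and the acetamido nitrogen keeps its hydrogen and its acetyl group.

What do you have on the right of the arrow? A new ring closes through C8, N4, N1, C6 and C9, and the formal charges are gone. C8 now bears the ester group, the acetamido group, N4 and C9, and it is drawn as a stereocentre with one configuration. N4 and C6 each keep their hydrogen, and C9 is a ring methylene.

Geometries from B3LYP-D3(BJ)/def2-SVP; on them electronic energies in the gas phase, barriers from the complex of the two partners. From the separated molecules this step's barrier at B3LYP-D3(BJ)/def2-SVP reads -1.9 kcal/mol: the minus sign means that the saddle point lies below them; they first bind to a complex 9.6 kcal/mol below them, and from that complex the barriers here are counted. One caution: in a basis of this size each partner borrows the other's basis functions once the two are close, which lowers the complex and the transition state by a few kcal/mol against the separated molecules (basis-set superposition).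

-0.3 kcal/mol: by so much this step's barrier moves from B3LYP-D3(BJ)/def2-SVP, 7.7 kcal/mol, to B3LYP-D3(BJ)/def2-TZVP, 7.4 kcal/mol. Eight of ten of the 285 steps of its class computed alike show a move between +0.1 kcal/mol and +1.5 kcal/mol, with a median of +0.7 kcal/mol: this step lies under the lower end of that span. Add the class's median to a barrier at B3LYP-D3(BJ)/def2-SVP: in eight of ten or more of these steps the sum lay within 0.8 kcal/mol of the barrier at B3LYP-D3(BJ)/def2-TZVP; on a next step of the class allow for as much. On this step itself 7.7 kcal/mol with the median added gives 8.4 kcal/mol, 1.0 kcal/mol from the 7.4 kcal/mol at B3LYP-D3(BJ)/def2-TZVP: outside that allowance; with nothing added the two barriers lie 0.3 kcal/mol apart; this step is one of the 285 steps counted.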